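`o1[cH:7][cH:9][cH:1][cH:2]1.O=C1C=CC(=O)[CH:6]=[C:3]1Br`

Student: How high is the barrier when furan adds to bromobenzoquinone, and how does the number depend on the level chosen?

Tutor: Start with the ring in which the bonds change. At the saddle point the reacting atoms C7, C9, C1, C2, C6 and C3 form a ring of six, and its shape is endo. Four of these carbons come from `o1[cH:7][cH:9][cH:1][cH:2]1`, where C7 and C2 are the two carbons next to the ring oxygen. The other two, C3 and C6, come from `O=C1C=CC(=O)[CH:6]=[C:3]1Br`; C3 carries the bromine and C6 a hydrogen. Reading the drawn structures, C7-C3 forms and C2-C6 forms. C7-C9 drops to a single bond, C1-C2 drops to a single bond and C3-C6 drops to a single bond, while C9-C1 rises to a double bond. The product is `O=C1C=CC(=O)[C@@H:6]2[C@H:2]3O[C@H:7]([CH:9]=[CH:1]3)[C@:3]12Br`, in which the oxygen bridges C2 and C7.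

Now the energies need a convention: the level is B3LYP-D3(BJ)/def2-SVP in the gas phase and the energies are given in electronic energy, unless something else is named; a barrier is counted from the separated molecules. The saddle point and the minima on both sides were optimised there, and every other level is a single point on those structures. How high is the climb at the geometry's own level? The calculation gives a barrier in electronic energy above the separated molecules at B3LYP-D3(BJ)/def2-SVP in the gas phase that comes to 14.4 kcal/mol. For the whole step it finds a reaction energy in electronic energy between the separate, relaxed molecules of the two sides at B3LYP-D3(BJ)/def2-SVP in the gas phase that comes to -5.7 kcal/mol.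

What does the next level give? Here one obtains a barrier in electronic energy above the separated molecules at B3LYP/6-31G(d)//B3LYP-D3(BJ)/def2-SVP in the gas phase that comes to 24.5 kcal/mol. As for the shift, set against B3LYP-D3(BJ)/def2-SVP, B3LYP/6-31G(d)//B3LYP-D3(BJ)/def2-SVP raises the barrier, counted from the separated molecules, by 10.2 kcal/mol, both in electronic energy in the gas phase. The two sides of the step are separated by a reaction energy in electronic energy between the separate, relaxed molecules of the two sides at B3LYP/6-31G(d)//B3LYP-D3(BJ)/def2-SVP in the gas phase that comes to 3.2 kcal/mol.

And the remaining level? The computed result is a barrier in electronic energy above the separated molecules at ωB97X-D/def2-SVP//B3LYP-D3(BJ)/def2-SVP in the gas phase that comes to 15.2 kcal/mol, and beside it stands a reaction energy in electronic energy between the separate, relaxed molecules of the two sides at ωB97X-D/def2-SVP//B3LYP-D3(BJ)/def2-SVP in the gas phase that comes to -11.7 kcal/mol. As for the shift here, set against B3LYP-D3(BJ)/def2-SVP, ωB97X-D/def2-SVP//B3LYP-D3(BJ)/def2-SVP moves the barrier, counted from the separated molecules, by 0.8 kcal/mol, which counts as about the same, both in electronic energy in the gas phase.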